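Which bonds have to be made and broken here? Read them off the reaction as drawn: `[NH:5]=[CH2:8].C/C(N)=[N:7]\[C:9]#N>>C/C(N)=[N:7]/[CH2:8][NH:5][C:9]#N`. C8-N7 forms, N5-C9 forms, N7-C9 breaks, and C8-N5 drops to a single bond. Follow the atoms. On the left, N7 carries the cyano group through C9; on the right, that same C9 sits on N5, and N7 carries the methylene carbon C8 instead. What about the double bond from N7 to its own carbon? It is drawn double on both sides, and the methyl and amino groups stay on that carbon.

So you have four atoms to watch: C8, N7, C9 and N5. At the saddle point these reacting atoms form a ring of four atoms. That saddle point and the minima on both sides were optimised at B3LYP-D3(BJ)/def2-SVP, and every other level you meet today is a single point on those geometries.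

Two questions are open. How high does this saddle point stand? And how far does that number differ from level to level?

You need the convention now: barriers are counted from the separated molecules; unless something else is named they are given in electronic energy, in the gas phase, at B3LYP-D3(BJ)/def2-SVP. Start at the geometry's own level, where the calculation gives you a barrier of 45.2 kcal/mol in electronic energy above the separated molecules at B3LYP-D3(BJ)/def2-SVP in the gas phase. Now take the first single point, which comes to a barrier of 49.0 kcal/mol in electronic energy above the separated molecules at M06-2X/def2-TZVP//B3LYP-D3(BJ)/def2-SVP in the gas phase. The second single point gives a barrier of 48.6 kcal/mol in electronic energy above the separated molecules at ωB97M-V/def2-TZVP//B3LYP-D3(BJ)/def2-SVP in the gas phase.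

What is the shift in each case? Take the levels in the same order. Set against B3LYP-D3(BJ)/def2-SVP, M06-2X/def2-TZVP//B3LYP-D3(BJ)/def2-SVP raises the barrier, counted from the separated molecules, by 3.8 kcal/mol, both in electronic energy in the gas phase. And for the second one, set against B3LYP-D3(BJ)/def2-SVP, ωB97M-V/def2-TZVP//B3LYP-D3(BJ)/def2-SVP raises the barrier, counted from the separated molecules, by 3.5 kcal/mol, both in electronic energy in the gas phase.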